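The methoxymethyl member: `COC[C:9]1=[C:4](OC)[CH2:3][S:1](=O)(=O)[CH2:5]1>>COC[C:9]([C:4](OC)=[CH2:3])=[CH2:5].O=[S:1]=O`. The methoxycarbonyl member: `COC(=O)[C:9]1=[C:4](OC)[CH2:3][S:1](=O)(=O)[CH2:5]1>>COC(=O)[C:9]([C:4](OC)=[CH2:3])=[CH2:5].O=[S:1]=O`.

Taken from left to right as drawn, each of the two reactions is a cheletropic loss of sulfur dioxide from a 3-sulfolene to a diene.

One change separates the two: the group on C9, a methoxymethyl group in the methoxymethyl member and a methoxycarbonyl group in the methoxycarbonyl member. The left-hand side of each reaction holds one molecule, a five-membered ring of S1, C3, C4, C9 and C5, with two oxygens on S1 and a double bond between C4 and C9. The right-hand side holds two molecules: sulfur dioxide and an open-chain diene whose carbon backbone runs C3, C4, C9, C5. The bond changes are the same in both members. C3-S1 breaks and C5-S1 breaks, so the ring is gone and S1 stands apart with its two oxygens. C3-C4 rises to a double bond, C9-C5 rises to a double bond, and C4-C9 drops to a single bond. The group stands on C9 on each side, so it sits directly on an atom whose bonds change: C9 is an end of both C4-C9 and C9-C5. On the left-hand side, C5, the neighbour of C9, carries the bond to S1. On the right-hand side, C9 is an inner carbon of the diene, and C3 and C5 are its methylene ends.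

Right-hand side less left-hand side, taken between the separate, relaxed molecules of the two sides: that is either member's reaction energy; the four reaction energies are electronic energies, computed at B3LYP-D3(BJ)/def2-SVP; lower means more negative or less positive, and a lower member is named only where the two differ by more than 1.0 kcal/mol; reactants and products keep their gas-phase structures, and the solvent model is applied to these in a single-point calculation.

The methoxymethyl member's reaction energy in the gas phase amounts to 6.6 kcal/mol, the methoxycarbonyl member's to 6.3 kcal/mol: a difference of 0.3 kcal/mol, too close to call.

In a conductor-like polarizable continuum model of acetonitrile, 10.3 kcal/mol is computed as the reaction energy of the methoxymethyl member, 12.3 kcal/mol as that of the methoxycarbonyl member; the difference comes to 2.0 kcal/mol, and the lower value belongs to the methoxymethyl member.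

Run the methoxycarbonyl member's reaction forwards and the methoxymethyl member's backwards, on paper: the energy of that exchange is the methoxycarbonyl member's reaction energy less the methoxymethyl member's.

From the gas phase to the conductor-like model of acetonitrile, +3.7 kcal/mol is the shift of the methoxymethyl member's reaction energy and +6.0 kcal/mol that of the methoxycarbonyl member's; with its sign, the difference is -0.3 kcal/mol before and +2.0 kcal/mol after the change, 2.3 kcal/mol apart.

For this class the count runs over 365 pairs, which draw on 285 reactions: 0.5 kcal/mol is the median size of a difference's change, 3.2 kcal/mol that of a reaction energy's shift; in eight pairs out of ten the change is 0.9 kcal/mol or less; a lower member can be named in the gas phase in 269 pairs: in the conductor-like model of acetonitrile the same member is lower in 258, the other in none, and the call is too close in 11; the pairs counted for the class include this pair.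

Given a further pair from this class, no correction is applied: the difference in the gas phase is taken over in the conductor-like model of acetonitrile, and eight times out of ten that misses by 0.9 kcal/mol or less; in 258 of the 269 ranked pairs the lower member stays the same; one reaction energy alone shifts by 3.2 kcal/mol in the median, at least double the 0.5 kcal/mol of a difference; the 0.9 kcal/mol reflects how the differences scatter, not how accurate the continuum model is.

Held against that rule, this pair's difference changes by 2.3 kcal/mol, outside the rule's 0.9 kcal/mol; the call is too close in the gas phase; in the conductor-like model of acetonitrile the lower reaction energy belongs to the methoxymethyl member.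

How often such an estimate holds was counted on some computed cases of the class; for further cases it may hold less often.

A basis as small as def2-SVP describes oxidised sulfur poorly. With the geometries unchanged, a better level, ωB97M-V/def2-TZVP, gives gas-phase reaction energies of +15.3 kcal/mol for the methoxymethyl member and +16.4 kcal/mol for the methoxycarbonyl member. By those values the methoxymethyl member has the lower reaction energy.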